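Notes to self on the amide plus peracid step, `C[C:6](N)=[O:4].C[C:1](=O)[O:9]O>>C[C:1](=O)[O:4][C@:6](C)(N)[O:9]O`. Start with what sits where. The amide `C[C:6](N)=[O:4]` has C6 as its carbonyl carbon, carrying a methyl group, an amino group and the doubly bonded O4. The peracid `C[C:1](=O)[O:9]O` has C1 as its acyl carbon, carrying a methyl group, its own carbonyl oxygen and O9. O9 in turn is bonded to the terminal hydroxyl oxygen. In the product `C[C:1](=O)[O:4][C@:6](C)(N)[O:9]O` C6 has four single bonds: to methyl, to the amino group, to O4 and to O9.

Bookkeeping of the bonds. O9-C6 forms and C1-O4 forms. C1-O9 breaks. C6-O4 drops to a single bond. The acetyl group therefore moves from O9 to O4, and the hydroperoxy group ends up on C6. The reacting atoms C1, O4, C6 and O9 make a ring of four atoms at the transition state.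

What would one say from the structures alone? The forecaster reasoned that O4 is a fair nucleophile, fed by the amino group, and that C1 is a good electrophile with the peroxide as leaving group. It therefore expected C1-O4 to change before O9-C6. The forecaster pictured one saddle point but two stages, with the bond from O4 to C1 expected to build up while C1-O9 would stay largely intact. The release of O9 and its closure onto C6 should then come as a second phase. The forecaster judged the product to be no more stable than the reactants, so the transition state should sit midway. The forecaster thought that the four-membered ring and the lost amide conjugation would make the barrier costly.

Now the walk along the path. Two conventions to fix beforehand: energies are given in electronic energy at B3LYP-D3(BJ)/def2-SVP in the gas phase, unless something else is named, and a barrier is counted from the complex of the two partners, and the bond orders are of Wiberg's kind, in the IAO basis.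

Reactant end. What to look at here is how O4 stands to C1 and O9 to C6 while the peracid is still whole: at 1% of the stretch of the path in which the bonds change the electronic energy at B3LYP-D3(BJ)/def2-SVP in the gas phase is 14.5 kcal/mol above the complex of the two partners, with O9-C6 at 2.52 Å (bond order 0.01), C1-O4 at 2.17 Å (0.09), C1-O9 at 1.39 Å (1.01).

Where is the top? In the calculation, the transition state comes at 34% of the stretch of the path in which the bonds change. For the top itself the path has a barrier in electronic energy above the complex of the two partners at B3LYP-D3(BJ)/def2-SVP in the gas phase that comes to 41.5 kcal/mol. A single point on the same geometry yields a barrier in electronic energy above the complex of the two partners at ωB97M-V/def2-TZVP//B3LYP-D3(BJ)/def2-SVP in the gas phase that comes to 42.6 kcal/mol. On the height: the blind forecast of 38.0 kcal/mol for the barrier in electronic energy above the complex of the two partners at B3LYP-D3(BJ)/def2-SVP in the gas phase came out 3.5 kcal/mol too low. The blind forecast that the transition state would be central holds: judged by how far the bond changes have come, the transition state is central.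

How do the three bonds stand relative to each other at the top? Two statements are available: C1-O4 is further along than O9-C6 at the transition state, and C1-O9 is further along than O9-C6 at the transition state. Turning to the sequence over the whole path, the blind forecast that C1-O4 would change before O9-C6 along the path has the numbers leaning for it: they put C1-O4 ahead, though not by enough on every measure for a firm call. As to the shape of the path, the forecast that the path would run in two stages does not hold: the path runs in one stage.

Product end. The things to check are whether the acetyl group has settled on O4 and the hydroperoxy group on C6, and where O9 now stands to C1: at 99% of the stretch of the path in which the bonds change the electronic energy at B3LYP-D3(BJ)/def2-SVP in the gas phase is 18.3 kcal/mol above the complex of the two partners, with O9-C6 at 1.46 Å (bond order 0.88), C1-O4 at 1.35 Å (1.07), C1-O9 at 2.61 Å (0.01).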